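The ring of reacting atoms in `CC(=O)[N-:5]/[N+:4](C)=[N:6]/C.C1CC1[CH:2]=[CH2:3]>>CC(=O)[N:5]1[N:4](C)[N:6](C)[CH2:3][C@@H:2]1C1CC1` has five members at the exo transition state: N5, N4, N6, C3 and C2. The step drawn here, read from left to right, is a 1,3-dipolar cycloaddition of an azimine to an alkene. In the azimine, N5 carries the acetyl group and a formal negative charge, N4 carries a methyl group and a formal positive charge, and N6, doubly bonded to N4, carries a second methyl group. The alkene has the cyclopropyl group on C2, and C3 is its methylene end. Two bonds form: N6-C3 and N5-C2. N6-N4 drops to a single bond, and C3-C2 drops to a single bond. In the product, C2 holds the cyclopropyl group and is bonded to N5, while C3 is a methylene group bonded to N6. N4, still carrying its methyl group, stands between N5 and N6, and the formal charges are gone.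

The saddle point and the minima on both sides were optimised at B3LYP-D3(BJ)/def2-SVP in the gas phase, and every other level here is a single point on those geometries. How high is the saddle point above the separated molecules, and how far does that number differ from one level to another? What reaction energy goes with it at each level?

For the energies, what follows is electronic energy at B3LYP-D3(BJ)/def2-SVP in the gas phase wherever nothing else is named, with each barrier counted from the separated molecules. For the first single point, set against B3LYP-D3(BJ)/def2-SVP, B3LYP/6-31G(d)//B3LYP-D3(BJ)/def2-SVP raises the barrier, counted from the separated molecules, by 10.3 kcal/mol, both in electronic energy in the gas phase. The second single point keeps the basis set of the first: set against B3LYP-D3(BJ)/def2-SVP, M06-2X/6-31G(d)//B3LYP-D3(BJ)/def2-SVP raises the barrier, counted from the separated molecules, by 2.7 kcal/mol, both in electronic energy in the gas phase. A third single point brings a new basis set: set against B3LYP-D3(BJ)/def2-SVP, ωB97M-V/def2-TZVP//B3LYP-D3(BJ)/def2-SVP raises the barrier, counted from the separated molecules, by 7.3 kcal/mol, both in electronic energy in the gas phase. The fourth has a basis set of its own: set against B3LYP-D3(BJ)/def2-SVP, ωB97X-D/6-311+G(d,p)//B3LYP-D3(BJ)/def2-SVP raises the barrier, counted from the separated molecules, by 5.7 kcal/mol, both in electronic energy in the gas phase. With the shifts stated, the barriers themselves come next: the barrier in electronic energy above the separated molecules in the gas phase, always with the saddle point and the minima on both sides as optimised at B3LYP-D3(BJ)/def2-SVP, comes to 5.2 kcal/mol at B3LYP-D3(BJ)/def2-SVP, 15.5 kcal/mol at B3LYP/6-31G(d), 7.9 kcal/mol at M06-2X/6-31G(d), 12.4 kcal/mol at ωB97M-V/def2-TZVP and 10.9 kcal/mol at ωB97X-D/6-311+G(d,p).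

The two sides of the step have their own energy difference at each of these levels. The level of the geometries yields a -51.8 kcal/mol reaction energy in electronic energy between the separate, relaxed molecules of the two sides at B3LYP-D3(BJ)/def2-SVP in the gas phase. The first two single points yield a -41.3 kcal/mol reaction energy in electronic energy between the separate, relaxed molecules of the two sides at B3LYP/6-31G(d)//B3LYP-D3(BJ)/def2-SVP in the gas phase and a -59.4 kcal/mol reaction energy in electronic energy between the separate, relaxed molecules of the two sides at M06-2X/6-31G(d)//B3LYP-D3(BJ)/def2-SVP in the gas phase. The remaining two yield a -53.5 kcal/mol reaction energy in electronic energy between the separate, relaxed molecules of the two sides at ωB97M-V/def2-TZVP//B3LYP-D3(BJ)/def2-SVP in the gas phase and a -54.3 kcal/mol reaction energy in electronic energy between the separate, relaxed molecules of the two sides at ωB97X-D/6-311+G(d,p)//B3LYP-D3(BJ)/def2-SVP in the gas phase.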